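Start with the drawn step and ask what sits at each reacting atom: `N#C[C:4]1=[C:2](c2ccc(C(F)(F)F)cc2)[C@@H:5]2O[C@H:3]1[CH:1]=[CH:6]2>>N#C[c:4]1[c:2](-c2ccc(C(F)(F)F)cc2)[cH:5]o[cH:3]1.[CH:6]#[CH:1]`. The step drawn here, read from left to right, is a retro-Diels-Alder loss of an alkyne from a 7-oxanorbornadiene to a furan. What does C4 carry? It carries the cyano group, and the drawn double bond joins it to C2, which carries a phenyl ring with a trifluoromethyl group para to the point of attachment. Neither of these two carbons bears a hydrogen. Beside them stand the two bridgehead carbons: C3 is bonded to C4, C5 is bonded to C2, and each bridgehead bears one hydrogen and the bridging oxygen. The remaining two carbons, C1 and C6, make up the other double bond of the reactant, and each bears one hydrogen; C1 is bonded to C3, and C6 to C5. How is the skeleton built? A six-membered carbon ring runs through C4, C2, C5, C6, C1 and C3. The oxygen spans that ring from C3 to C5 and so closes two five-membered rings, one through C2 and C4, the other through C1 and C6. Which bonds change? Two bonds break, C5-C6 and C3-C1, and the drawn step has no bond forming between atoms that were apart. C5-C2 rises to a double bond, and so does C4-C3, while C2-C4 drops to a single bond. C1-C6 rises to a triple bond. What is new on the right? The new ring is the furan, closed through the oxygen by C3, C4, C2 and C5, with the cyano group still on C4 and the aryl group still on C2, and C1 and C6 leave as the alkyne. Counted from the reactant at its lowest located minimum; in this class one molecule passes through the saddle point; all at B3LYP-D3(BJ)/def2-SVP in the gas phase, the geometries and harmonic frequencies too. Zero-point energy is what a molecule's vibrations keep at absolute zero; a barrier takes in its change from starting point to saddle point. In electronic energy 39.4 kcal/mol, with zero-point energy 36.0 kcal/mol: this reaction's correction comes to -3.4 kcal/mol. 196 reactions of the class are counted: their median correction is -2.9 kcal/mol, and four of five run from -3.4 kcal/mol to -2.3 kcal/mol. A margin of 0.6 kcal/mol around the electronic barrier less 2.9 kcal/mol took in at least four in five of these reactions: keep it for a further reaction. 39.4 kcal/mol less 2.9 kcal/mol leaves 36.5 kcal/mol; computed: 36.0 kcal/mol; the gap, 0.5 kcal/mol, lies inside the margin.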